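On seeing `[H]/[N:6]=[C:3](/O)C[N:8](C)[CH:2]=C` and `C=[CH:2][NH:6][C:3]1(O)C[N:8]1C`, the forecaster thought of a vinyl group that migrates from one nitrogen to the other. The drawn structures say what has to change. N8 carries a methyl group, a methylene group and the vinyl carbon C2. C3 carries the hydroxyl group and a double bond to N6. In the product C2 sits on N6, and N8, C3 and the methylene carbon make up a three-membered ring. N8-C3 forms, C2-N6 forms, and N8-C2 breaks. At the transition state the reacting atoms form a ring of four atoms.

How high should the barrier be? The forecaster reasoned that N8 would close onto C3 readily enough, since it assumed, probably wrongly, that the hydroxyl group should make that carbon open to attack, whereas π donation from oxygen usually makes such a carbon less electrophilic. It thought the difficulty would lie with the vinyl group. The forecaster argued that the bond from N8 to C2 should be strengthened by conjugation with the lone pair of N8. It reasoned that N6 would be a middling nucleophile and that C2 would offer it no inviting target. The forecaster concluded that making all these changes at once over so compact a frame would cost a great deal in the gas phase.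

Where on the path should the saddle point lie? The forecaster expected the small ring to place the product well above the reactant. It inferred that the transition state would therefore look like the product. The forecaster pictured the breaking bond as strongly stretched and expected the new bond of the ring to be close to its final length.

Now the geometry of the optimised saddle point, beginning with the bond that closes the small ring. The calculation finds N8-C3 measuring 1.55 Å at the transition state, against N8-C3 measuring 1.44 Å at the product end of the path. The blind forecast of 1.95 Å for N8-C3 at the transition state is 0.40 Å longer than the calculated value.

The bond that lets the vinyl group go comes next. It starts with N8-C2 measuring 1.38 Å at the reactant end of the path, and the saddle point has N8-C2 measuring 1.62 Å at the transition state. On this distance, the forecast of 2.05 Å for N8-C2 is 0.43 Å longer than the calculated value.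

The third bond joins the vinyl carbon to its new nitrogen. In the computed structure, C2-N6 at the transition state, 1.76 Å, is longer than N8-C2, 1.62 Å.

How far have the bonds come in terms of bond order? A word on definitions: charges are IAO charges and bond orders are Wiberg bond orders in the IAO basis, at B3LYP-D3(BJ)/def2-SVP. By that count N8-C3 has covered 76% of the way to its product bond order at the transition state, while N8-C2 has covered 38% of the way to its product bond order. For the bond to N6, C2-N6 has covered 54% of the way to its product bond order. Over the set, the three forming and breaking bonds have made 56% of their change in bond order on average. As to the place of the saddle point on the path, the blind forecast that the transition state would be late does not hold: this is a central transition state.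

What remains is the height of the climb. For the energies, the level is ωB97M-V/def2-TZVP//B3LYP-D3(BJ)/def2-SVP in the gas phase and the energies are given in electronic energy, unless something else is named; a barrier is counted from the minimum at the reactant end of the path. The product end lies at a reaction energy of 23.8 kcal/mol in electronic energy between the minima at the two ends of the path at ωB97M-V/def2-TZVP//B3LYP-D3(BJ)/def2-SVP in the gas phase. The saddle point itself stands at a barrier in electronic energy above the minimum at the reactant end of the path at ωB97M-V/def2-TZVP//B3LYP-D3(BJ)/def2-SVP in the gas phase that comes to 87.5 kcal/mol. The blind forecast of 58.0 kcal/mol for the barrier in electronic energy above the minimum at the reactant end of the path at ωB97M-V/def2-TZVP//B3LYP-D3(BJ)/def2-SVP in the gas phase lies 29.5 kcal/mol under the calculated value.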